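Bonds to make and unmake in `O=[C:7]=[CH:5]Br.COCC[CH:6]=[O:9]>>COCC[C@@H:6]1[C@@H:5](Br)[C:7](=O)[O:9]1`: C5-C6, C7-O9, C5-C7 and C6-O9.

As drawn, from left to right, this step is a [2+2] cycloaddition of a ketene with a carbonyl compound to a beta-lactone.

On the left stand two molecules. `O=[C:7]=[CH:5]Br` is bromoketene: C7 carries the terminal oxygen by a double bond and is double-bonded to C5, and C5 carries the bromine and one hydrogen. `COCC[CH:6]=[O:9]` is an aldehyde: C6 is the carbonyl carbon, double-bonded to O9, with one hydrogen and a two-carbon chain ending in a methoxy group. On the right stands one molecule, `COCC[C@H:6]1[O:9][C:7](=O)[C@@H:5]1Br`, the beta-lactone. Two bonds form: C5-C6 joins the bromine-bearing carbon of the ketene to the aldehyde carbon, and C7-O9 joins the oxygen-bearing carbon of the ketene to the aldehyde oxygen. Nothing is severed outright: C5-C7 drops to a single bond and C6-O9 drops to a single bond. The ring has four atoms, C5, C6, O9 and C7, with C7 as its carbonyl carbon, carrying the exocyclic oxygen. C5 and C6 are stereocentres in the product, each with its configuration drawn.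

Electronic energies in the gas phase are used throughout; one set of geometries, optimised at B3LYP-D3(BJ)/def2-SVP, serves both levels; a reaction energy is the difference between the separate, relaxed molecules of the two sides.

The reaction energy of this step is -32.5 kcal/mol at B3LYP/def2-SVP, -38.8 kcal/mol at B3LYP-D3(BJ)/def2-SVP: the reaction energy shifts by -6.3 kcal/mol.

Within the class, over 383 counted steps, shifts run from -7.2 kcal/mol to -4.3 kcal/mol in eight cases of ten, with a median of -5.6 kcal/mol; among those counted, this step lies inside that span.

With a further step of this class in hand, the class's rule gives its reaction energy at B3LYP-D3(BJ)/def2-SVP as the one at B3LYP/def2-SVP less 5.6 kcal/mol, usually to within 1.6 kcal/mol, that span's farthest reach from its median; what the margin covers is the shift's spread among the counted steps, not the error of either level.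

On this step: -32.5 kcal/mol less 5.6 kcal/mol gives -38.1 kcal/mol, where B3LYP-D3(BJ)/def2-SVP gives -38.8 kcal/mol; 0.7 kcal/mol apart, inside the margin.

How often such an estimate holds was counted on some computed cases of the class; for further cases it may hold less often.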